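`CC(=O)c1ccc([C:9]2=[C:6](Cl)[C:2](=[O:1])[C:4](=[O:8])[O:10]2)cc1>>CC(=O)c1ccc([C:9]([C:6](Cl)=[C:2]=[O:1])=[O:10])cc1.[C-:4]#[O+:8]`

`Cl[C:6]1=[C:9](c2ccccn2)[O:10][C:4](=[O:8])[C:2]1=[O:1]>>[O+:8]#[C-:4].Cl[C:6]([C:9](c1ccccn1)=[O:10])=[C:2]=[O:1]`

One class holds both reactions shown: taken from left to right as drawn, either one is a loss of carbon monoxide from a furan-2,3-dione to an alpha-oxoketene.

Single change between the two structures: the group on C9, a 4-acetylphenyl ring in the 4-acetylphenyl member and a 2-pyridyl ring in the 2-pyridyl member. The rest of the drawing is common to both members. Left-hand side: one molecule, a five-membered ring of O10, C4, C2, C6 and C9. C4 carries O8 as a carbonyl oxygen, C2 carries O1 as a carbonyl oxygen, C6 carries the chlorine, and C6-C9 is the ring's double bond. Right-hand side: two molecules. One is carbon monoxide, made of C4 and O8. The other is an open chain: C9 is a ketone carbon bearing O10 and bonded to C6, and C6 bears the chlorine and is part of the ketene unit with C2 and O1.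

Bonds gone: O10-C4 and C4-C2 break. Bonds the right-hand side has in a new form: O10-C9 rises to a double bond, C2-C6 rises to a double bond, C4-O8 rises to a triple bond, and C6-C9 drops to a single bond. No pair of atoms is bonded on the right that is unbonded on the left.

Where the varied group sits: directly on C9, an atom whose bonds change, on both sides. In the 4-acetylphenyl member the acetyl group stands para to the ring carbon bonded to C9. In the 2-pyridyl member the ring nitrogen stands next to the ring carbon bonded to C9.

The structures of reactants and products were optimised once, at B3LYP-D3(BJ)/def2-SVP, and their harmonic frequencies come from that level too; a reaction energy is, for both members, the difference between the separate, relaxed molecules of the two sides, left-hand side subtracted from right-hand side; lower means further towards the negative; at 1.0 kcal/mol or less apart, two reaction energies are too close to call; the four reaction energies are computed at B3LYP-D3(BJ)/def2-SVP for the gas phase; free energy is meant at 298.15 K, with each molecule as an ideal gas at 1 atm; where one molecule becomes two, vibration is traded for the free motion of a further molecule, and the entropy so gained puts the reaction energy in free energy below the electronic one.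

Taken in electronic energy, the reaction energy is 28.8 kcal/mol in the 4-acetylphenyl member's case and 27.8 kcal/mol in the 2-pyridyl member's; with a difference of 1.0 kcal/mol no lower member is named.

In free energy, 13.1 kcal/mol is computed as the reaction energy of the 4-acetylphenyl member, 11.3 kcal/mol as that of the 2-pyridyl member, so that the 2-pyridyl member lies 1.8 kcal/mol lower.

Subtracting the 4-acetylphenyl member's reaction energy from the 2-pyridyl member's gives the energy of a formal exchange: the 2-pyridyl member's reaction forwards, the 4-acetylphenyl member's backwards.

As the kind of energy changes, the 4-acetylphenyl member's reaction energy shifts by -15.7 kcal/mol, the 2-pyridyl member's by -16.5 kcal/mol; the difference reads -1.0 kcal/mol in electronic energy and -1.8 kcal/mol in free energy and so changes by 0.8 kcal/mol.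

In this class, where 341 pairs of 235 reactions are counted, the median shift of a reaction energy is 15.7 kcal/mol in size, the median change of a difference 0.3 kcal/mol; eight in ten differences change by 0.6 kcal/mol or less; a lower member can be named in electronic energy in 196 pairs: in free energy the same member is lower in 188, the other in none, and the call is too close in 8; this pair was itself counted.

If the pair is a new one of this class, carry the difference in electronic energy over unchanged; eight times out of ten the difference in free energy lies within 0.6 kcal/mol of that; in 188 of the 196 ranked pairs the lower member stays the same; for a single reaction energy the median shift is 15.7 kcal/mol, two times the difference's 0.3 kcal/mol or more; the 0.6 kcal/mol reflects how the differences scatter, not how accurate the harmonic treatment is.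

The rule, applied to this pair, misses by 0.8 kcal/mol, outside the 0.6 kcal/mol allowed; no ranking can be given in electronic energy; in free energy the 2-pyridyl member is the lower.

How often such an estimate holds was counted on some computed cases of the class; for further cases it may hold less often.

With the geometries unchanged, a better level, ωB97M-V/def2-TZVP, gives electronic reaction energies of +20.1 kcal/mol for the 4-acetylphenyl member and +20.0 kcal/mol for the 2-pyridyl member.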